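Groups at the reacting atoms first, read off `C[n:9]1[n:5][c:3](-c2ccc(C#N)cc2)[o:6][c:2]1=O>>C[N-:9][N+:5]#[C:3]c1ccc(C#N)cc1.O=[C:2]=[O:6]`: a methyl group on N9, a phenyl ring on C3 with a cyano group para to that attachment, and an exocyclic carbonyl oxygen on C2.

The step drawn here, read from left to right, is a loss of carbon dioxide from a 1,3,4-oxadiazol-2(3H)-one to a nitrile imine.

The left side is one molecule, `C[n:9]1[n:5][c:3](-c2ccc(C#N)cc2)[o:6][c:2]1=O`, with a five-membered ring holding two nitrogens, one oxygen and two carbons. Going round it: N9 is bonded to C2 and N5, N5 to C3, C3 to O6, and O6 back to C2. The right side is two molecules. `C[N-:9][N+:5]#[C:3]c1ccc(C#N)cc1` is an open chain, the nitrile imine: methyl group, N9, N5, C3, then the aryl ring. N9 bears a formal negative charge and N5 a formal positive charge. `O=[C:2]=[O:6]` is carbon dioxide, built from C2, O6 and the carbonyl oxygen.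

Two ring bonds break: C3-O6 and N9-C2. No bond forms between atoms that were apart on the left side. C2-O6 rises to a double bond. C3-N5, drawn double in the ring, is drawn triple in the chain. Neighbour count at the reacting atoms: N9 has three on the left, and on the right two, the methyl carbon and N5. C3 has three on the left, and on the right two, N5 and the attached aryl carbon. C2 has three on the left, and on the right two, both oxygen.

Electronic energies in the gas phase are used throughout; the geometries come from B3LYP-D3(BJ)/def2-SVP and stay the same at both levels; by reaction energy is meant the difference between the separate, relaxed molecules of the two sides. The reaction energy of this step is 49.4 kcal/mol at B3LYP-D3(BJ)/def2-SVP, 54.5 kcal/mol at ωB97M-V/def2-TZVP: a shift of +5.1 kcal/mol. Over 111 counted steps of this class, the median shift is +4.0 kcal/mol and eight of ten fall between +3.3 kcal/mol and +4.9 kcal/mol; this step is among those counted and lies over that span. Given a further step of the class, the reaction energy at ωB97M-V/def2-TZVP is estimated as the one at B3LYP-D3(BJ)/def2-SVP plus 4.0 kcal/mol, with a margin of 0.9 kcal/mol, as far as that span reaches from the median; it is the shift's spread that the margin measures: how near either level comes to the true value is another matter. This step by the rule: 49.4 kcal/mol plus 4.0 kcal/mol comes to 53.4 kcal/mol, against 54.5 kcal/mol at ωB97M-V/def2-TZVP; 1.1 kcal/mol apart, outside the margin.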